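Here is the step for today, as drawn: `Clc1ccccc1[C@@H:5]([CH:4]=[CH2:9])[O:1][C:8](C(Cl)(Cl)Cl)=[NH:7]>>Clc1ccccc1/[CH:5]=[CH:4]/[CH2:9][NH:7][C:8](C(Cl)(Cl)Cl)=[O:1]`. What sits on the reacting atoms on the left-hand side? C5 bears one hydrogen and a benzene ring with a chlorine on the ring carbon next to the point of attachment, and C5 is a stereocentre. C5 also bears O1 and C4, and C4 is the inner carbon of a vinyl group whose methylene end is C9. Where does O1 lead? It leads to C8, which carries a trichloromethyl group and a double bond to N7, and N7 bears one hydrogen. As drawn, from left to right, this step is a [3,3]-sigmatropic rearrangement of an allylic imidate to an amide (the Overman type). Now you can name the changes between the labelled atoms. N7-C9 forms and O1-C5 breaks. And which bonds change between single and double? C8-O1 rises to a double bond and N7-C8 drops to a single bond, while C4-C9 drops to a single bond and C5-C4 rises to a double bond. What do you find that is new in the product, `[O:1]=[C:8]([NH:7][CH2:9]/[CH:4]=[CH:5]/c1ccccc1Cl)C(Cl)(Cl)Cl`? C8 is now an amide carbonyl carbon, with O1 as its oxygen. N7 bears C9, which has become a methylene group between N7 and C4. The new alkene, between C5 and C4, is drawn trans, with the chlorinated ring and C9 on opposite sides. Electronic energies in the gas phase, barriers from the reactant at its lowest located minimum; both levels on geometries from B3LYP-D3(BJ)/def2-SVP. 28.9 kcal/mol at B3LYP/def2-SVP, 26.4 kcal/mol at B3LYP-D3(BJ)/def2-SVP: this step's barrier moves by -2.5 kcal/mol between the two. In its class, 211 steps computed alike, the same change comes to -3.6 kcal/mol in the median and to between -6.0 kcal/mol and -2.0 kcal/mol in eight of ten: this step lies inside that span. Take the barrier at B3LYP/def2-SVP of a next step computed alike and add the median of its class; the barrier at B3LYP-D3(BJ)/def2-SVP should lie within 2.4 kcal/mol of that: of the steps counted, eight of ten or more bear that out. Taken as it is, this step's barrier at B3LYP/def2-SVP misses the one at B3LYP-D3(BJ)/def2-SVP by 2.5 kcal/mol; once the median is added the distance is 1.1 kcal/mol (the sum: 25.3 kcal/mol): within the allowance. This step belongs to the 211 steps counted.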